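How far apart are the two barriers quoted for a step like this one, and what margin do I keep on a further step?

Let us take it patiently, starting from the drawing: `C[N:6]1C[CH:7]([OH:8])[CH2:4]1>>C[N:6]1C[C@H:7]1[CH2:4][OH:8]`. A hydroxyl group, with O8 as its oxygen, sits on C7, and next to C7 stands C4, a methylene carbon bonded to N6, the nitrogen that carries a methyl group. What changes in this step is this: a carbon-nitrogen bond forms, a carbon-oxygen bond forms, a carbon-nitrogen bond breaks and a carbon-oxygen bond breaks; the class of this step holds steps that start from one molecule, taken from two public data sets and computed anew, that share one pattern of such changes with it. For the class it counts which bonds change and which of them share an atom, nothing else in the molecule; no member has more than 9 non-hydrogen atoms.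

Now look at the reactant on its own. `C[N:6]1C[CH:7]([OH:8])[CH2:4]1` is an azetidine, a saturated four-membered ring of one nitrogen and three carbons, with an alcohol group on the carbon across the ring from the nitrogen. C7 bears O8, one hydrogen, C4 and the ring methylene that has no label. N6 is a tertiary amine nitrogen whose three neighbours are the methyl carbon, C4 and that same unlabelled methylene. No atom carries a formal charge.

Four bonds change, and all of them lie among N6, C4, C7 and O8. N6-C4 breaks and C7-O8 breaks, while N6-C7 forms and C4-O8 forms. At the saddle point the reacting atoms form a ring of four atoms.

New in the product, `C[N:6]1C[C@H:7]1[CH2:4][OH:8]`, is a three-membered ring, an aziridine, made of N6, C7 and the unlabelled methylene. C7 is drawn as a stereocentre and now bears C4, and C4 now bears O8 as the hydroxymethyl group.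

Both barriers count from the minimum at the reactant end of the path, at B3LYP-D3(BJ)/def2-SVP, with geometries and harmonic frequencies of that level, as an ideal gas at 298.15 K and 1 atm; in this class one molecule passes through the saddle point. The Gibbs free energy of activation is the electronic barrier plus the changes in zero-point energy and thermal enthalpy, plus the entropy term, which is minus the temperature times the change in entropy. -4.5 kcal/mol: that is the correction of this step, whose barrier is 92.2 kcal/mol in electronic energy and 87.7 kcal/mol in free energy. One molecule keeps its translation and nearly all its rotation: the entropy term alone comes to -1.2 kcal/mol. Among 104 steps of this class the correction runs from -5.5 kcal/mol to -2.4 kcal/mol in four cases of five, with -4.1 kcal/mol as its median; the step told here lies inside that range. An estimate for a further step of the class: its electronic barrier with 4.1 kcal/mol taken off, give or take 1.7 kcal/mol; at least four counted steps in five bear that out. Here: 92.2 kcal/mol less 4.1 kcal/mol leaves 88.1 kcal/mol, against 87.7 kcal/mol computed: 0.4 kcal/mol apart, inside the margin.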